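`[BH3-:3][NH3+:1].COC[C:6](c1ccoc1)=[O:7]`

Both ketones carry the same methoxymethyl arm on the carbonyl carbon C6, and they part company in the other group on that carbon: a 3-furyl ring in `COCC(=O)c1ccoc1` and a 4-fluorophenyl ring in `COCC(=O)c1ccc(F)cc1`. The partner in both reactions is `[BH3-][NH3+]`, with a hydrogen on boron and a hydrogen on nitrogen. For the 3-furyl member the reaction as drawn is `[BH3-:3][NH3+:1].COC[C:6](c1ccoc1)=[O:7]>>[BH2:3][NH2:1].COC[C@H:6](c1ccoc1)[OH:7]`, and the 4-fluorophenyl member has the same labels. Reading the drawing, B3-H3 breaks and H3-C6 forms, while H1-N1 breaks and H1-O7 forms. C6-O7 drops to a single bond. The ring that changes sits directly on C6, an atom that gains a bond.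

The forecaster reasoned that the barrier would depend mainly on how willing C6 would be to accept the hydride. It reasoned that the furan ring would push electron density into the carbonyl and leave C6 a less eager acceptor. The forecaster expected the fluorine to withdraw electron density through its ring and to leave C6 more electrophilic in that member. The forecaster concluded that the 4-fluorophenyl member should have the lower barrier, and it guessed a size for the gap.

Unless something else is named, an energy here is an electronic energy at ωB97M-V/def2-TZVP on geometries from B3LYP-D3(BJ)/def2-SVP in the gas phase, and a barrier is counted from the separated molecules. On the order of the two members, the blind forecast that the 4-fluorophenyl member would have the lower barrier holds: the barrier in electronic energy above the separated molecules at ωB97M-V/def2-TZVP//B3LYP-D3(BJ)/def2-SVP in the gas phase for the 4-fluorophenyl member, 6.9 kcal/mol, is lower than that for the 3-furyl member, 8.1 kcal/mol. The blind forecast of 1.5 kcal/mol for the gap by which the 4-fluorophenyl member would lie below the other, both barriers taken in electronic energy above the separated molecules at ωB97M-V/def2-TZVP//B3LYP-D3(BJ)/def2-SVP in the gas phase, came out 0.3 kcal/mol too large, which counts as a hit. Going from one member to the other, the barrier in electronic energy above the separated molecules at ωB97M-V/def2-TZVP//B3LYP-D3(BJ)/def2-SVP in the gas phase of the 3-furyl member lies 1.2 kcal/mol above that of the 4-fluorophenyl member.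

Now the transition states themselves. Bond orders are Wiberg bond orders in the IAO basis, at B3LYP-D3(BJ)/def2-SVP. The transition state is early in both members.

The ring sits on C6. The bonds to ask about next are the two that carry the hydride, B3-H3 and H3-C6. At the transition state of the 3-furyl member, B3-H3 and H3-C6 are about equally far along, and B3-H3 and H3-C6 are about equally far along at the transition state of the 4-fluorophenyl member.

Then come the two bonds that carry the proton, H1-N1 and H1-O7. H1-O7 and H1-N1 are about equally far along at the transition state of the 3-furyl member, and H1-O7 and H1-N1 are about equally far along at the transition state of the 4-fluorophenyl member.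

Setting the hydride against the proton, B3-H3 is further along than H1-N1 at the transition state of the 3-furyl member, and at the transition state of the 4-fluorophenyl member, H1-N1 is less advanced than B3-H3. At the transition state of the 4-fluorophenyl member, H1-O7 is less advanced than B3-H3.

Placing the two structures side by side, the two members are about the same in the H1-O7 distance, the H3-C6 distance, the H1-N1 distance, the B3-H3 distance, the share of its change in bond order that H1-O7 has made, the share of its change in bond order that H3-C6 has made, the share of its change in bond order that H1-N1 has made and the share of its change in bond order that B3-H3 has made, all at the transition state.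

At the end of the step, the reaction energy in electronic energy between the separate, relaxed molecules of the two sides at ωB97M-V/def2-TZVP//B3LYP-D3(BJ)/def2-SVP in the gas phase for the 4-fluorophenyl member, -20.8 kcal/mol, is lower than that for the 3-furyl member, -19.4 kcal/mol.

One comparison remains: the barrier in electronic energy above the separated molecules at B3LYP-D3(BJ)/def2-SVP in the gas phase for the 3-furyl member, 2.8 kcal/mol, is higher than that for the 4-fluorophenyl member, 1.5 kcal/mol.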